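Reactant end of the path, before any bond has started to change: `C[C:4](=[O:3])[C@H:5](CC#N)[Si:2](C)(C)C>>C/[C:4]([O:3][Si:2](C)(C)C)=[CH:5]\CC#N`. As drawn, from left to right, this step is a 1,3-shift of a silyl group from carbon to oxygen.

Notes to self, reading the left side atom by atom. The left molecule is a ketone with a silyl group on its alpha carbon. C4 is the carbonyl carbon: it carries a methyl group, the double bond to O3 and a single bond to C5. C5 is the carbon next door, and it has four different neighbours: C4, one hydrogen, a cyanomethyl group and Si2. That makes it a stereocentre as drawn. Si2 is the silicon of a trimethylsilyl group, so its four neighbours are three methyl groups and C5. O3 has C4 as its one neighbour. There are no formal charges anywhere, and there is one molecule on each side, so nothing comes in from outside.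

Now the changes, going across to the right side. Si2-O3 forms. Si2-C5 breaks. That makes one new bond and one lost bond, both at silicon. C5-C4 rises to a double bond, and C4-O3 drops to a single bond. All four changes sit among the same four atoms: Si2, O3, C4 and C5.

The right-hand molecule is a silyl enol ether. O3 now links C4 to Si2, and the silicon still carries its three methyl groups. C4 keeps its methyl group. C5 keeps its hydrogen and its cyanomethyl group; it is now an alkene carbon with three neighbours, and the stereocentre of the left side is gone. As drawn, the methyl group on C4 and the cyanomethyl group on C5 stand on the same side of the new double bond, with O3 and the hydrogen on the other side. The cyano group stays apart from the reacting atoms: a methylene carbon stands between it and C5, and none of its bonds changes as drawn.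

The two bonds to watch along the path are Si2-O3, forming, and Si2-C5, breaking, and the question is how far they have come at the saddle point.

At B3LYP-D3(BJ)/def2-SVP in the gas phase: electronic energies, counted from the minimum at the reactant end of the path; a bond's progress is the share made of its change in Wiberg bond order between the path's two ends. The step has a barrier of 31.3 kcal/mol and a reaction energy of -8.4 kcal/mol. The saddle point in numbers: Si2-O3 1.99 Å (bond order 0.40) and Si2-C5 2.31 Å (bond order 0.34). The 143 steps of its class, computed alike, have a median of 54% for how far the two forming and breaking bonds have come at the saddle point, and eight of ten lie between 52% and 55%; here it is 55% on the mean: this step lies at the upper edge of that span, within a point of its end. Halved at the median of their reaction energies, -8.2 kcal/mol, these steps show a median of 53% at the saddle points of the more downhill half and of 54% in the other half: within a point of each other: in this class the two halves do not part; this step is of the more downhill half. Three classes computed alike, in the order of their median reaction energies, each with that median and with the median of how far the bonds have come at its saddle points: a 1,3-dipolar cycloaddition of a nitrile imine to an imine, 40 steps: -52.4 kcal/mol, 21%; a 4 pi electrocyclic ring closure of a pentadienyl cation, 185 steps: -20.9 kcal/mol, 29%; this step's class, 143 steps: -8.2 kcal/mol, 54%. Within 2 points of the median of this step's class: there lie eight of ten or more of its steps, and so much a next step of the class has to allow for.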